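The forecaster's first thought on seeing `C[C:3]1(/[CH:1]=[N:2]/N)C[C:5]1=O` next to `C[C:3]1=[CH:1][N:2](N)[C:5](=O)C1` was that a three-membered ring would open and take the hydrazone arm into a five-membered one. What can be read off the drawings alone? C5 is the carbonyl carbon of the small ring. C3 is the ring carbon that bears the methyl group and the hydrazone carbon C1. N2 is the hydrazone nitrogen, and it carries the amino group. C5-C3 breaks and N2-C5 forms, and the reacting atoms C3, C1, N2 and C5 make up a ring of four at the saddle point.

The forecaster reasoned that the bond between the carbonyl carbon and the substituted ring carbon would be weak from the outset. It thought that the methyl group and the hydrazone carbon should steady whatever character develops on the substituted carbon as that bond stretches. The forecaster pictured the carbonyl carbon as an electrophile and the hydrazone nitrogen as an internal nucleophile that would be kept close by the small ring. The forecaster concluded that the nitrogen lone pair could push in while the ring bond lets go, and it expected an easier climb than for a shift among carbons alone. For the geometry it expected the breaking bond to be clearly stretched. The forming bond should still be long, since the forecaster thought the nitrogen would need no close approach. The forecaster judged both bonds to be at the middle of their change and guessed a central transition state.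

What has to be known to begin with? The distance between nitrogen and carbonyl carbon at the saddle point. The calculation gives N2-C5 measuring 2.29 Å at the transition state, against N2-C5 measuring 1.38 Å at the product end of the path. On this length, the blind forecast of 2.20 Å for N2-C5 at the transition state was 0.09 Å too short, which counts as a hit.

And the ring bond that opens? The starting geometry has C5-C3 measuring 1.49 Å at the reactant end of the path, and the calculation then finds C5-C3 measuring 1.87 Å at the transition state. On this second length, the forecast of 2.10 Å for C5-C3 was 0.23 Å too long.

Lengths alone do not tell how far a bond has come, and a second scale is needed: by bond order is meant the Wiberg bond order in the IAO basis, by charge the IAO charge, at B3LYP-D3(BJ)/def2-SVP. On that scale the calculation gives C5-C3 with a bond order of 0.44 at the transition state and N2-C5 with a bond order of 0.22. As a share of the whole change, C5-C3 has made 53% of its change in bond order, while N2-C5 has made 17% of its change in bond order. As for the two set side by side, on average the two forming and breaking bonds stand at 35% of their change in bond order. On the place of the saddle point along the path: the blind forecast that the transition state would be central does not hold: the transition state is early.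

How do the two bonds that are only reordered stand at this point? The calculation shows C3-C1 with a bond order of 1.25 at the transition state and N2-C1 with a bond order of 1.53. Does the path pause anywhere? According to the calculation, the path runs in one stage.

The height remains to be asked, and it needs a convention: what follows is electronic energy at ωB97M-V/def2-TZVP on geometries from B3LYP-D3(BJ)/def2-SVP in the gas phase wherever nothing else is named, with each barrier counted from the minimum at the reactant end of the path. How does the product end lie against the start? The calculation gives a reaction energy of -46.7 kcal/mol in electronic energy between the minima at the two ends of the path at ωB97M-V/def2-TZVP//B3LYP-D3(BJ)/def2-SVP in the gas phase. How high is the climb? The calculation gives a barrier in electronic energy above the minimum at the reactant end of the path at ωB97M-V/def2-TZVP//B3LYP-D3(BJ)/def2-SVP in the gas phase that comes to 25.6 kcal/mol. On the barrier, the blind forecast of 26.0 kcal/mol for the barrier in electronic energy above the minimum at the reactant end of the path at ωB97M-V/def2-TZVP//B3LYP-D3(BJ)/def2-SVP in the gas phase was 0.4 kcal/mol too high, which counts as a hit.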